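`O=[C:4]1[CH:1]=[C:6](Cl)[C@@H:8]1C1OCCO1`

Which of the bonds C4-C8, C4-C1, C6-C8 and C1-C6 have to be made or broken in `O=[C:4]1[CH:1]=[C:6](Cl)[C@@H:8]1C1OCCO1>>O=[C:4]=[CH:1]/[C:6](Cl)=[CH:8]\C1OCCO1`?

The step drawn here, read from left to right, is an electrocyclic ring opening of a cyclobutenone to a vinylketene.

What stands on the left? The molecule is built on a four-membered carbon ring. Its atoms run C4, C1, C6, C8 and back to C4. C4 carries the ketone oxygen, C1 carries a hydrogen and C6 carries the chlorine. C1 and C6 share the double bond of the ring. C8 is a stereocentre bearing a hydrogen and a cyclic acetal. The five-membered ring of that acetal holds two oxygens and three carbons, and it is attached through the carbon between the two oxygens.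

What stands on the right? The molecule is an open chain. Its ketene unit runs from the oxygen through C4 to C1, and C1 is attached to the alkene carbon C6. The chlorine is on C6, and C8 bears a hydrogen and the acetal. As drawn, C1 and the acetal stand on the same side of C6-C8.

What happens to the bonds? C4-C8 breaks. C4-C1 rises to a double bond, as does C6-C8. C1-C6 drops to a single bond.

Both levels are run on one set of geometries, from B3LYP-D3(BJ)/def2-SVP; by reaction energy is meant the difference between the reactant and the product, each at its lowest located minimum; the energies are electronic, in the gas phase.

From B3LYP-D3(BJ)/def2-SVP to ωB97M-V/def2-TZVP this step's reaction energy goes from -1.7 kcal/mol to 0.4 kcal/mol: a shift of +2.1 kcal/mol; the two levels give the reaction energy opposite signs.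

In this class, with 919 steps counted, shifts run from +1.2 kcal/mol to +4.1 kcal/mol in eight cases of ten, with a median of +2.6 kcal/mol; this step is among those counted and lies inside that span.

With a further step of this class in hand, add 2.6 kcal/mol to its reaction energy at B3LYP-D3(BJ)/def2-SVP to estimate the one at ωB97M-V/def2-TZVP, usually to within 1.5 kcal/mol (how far that span reaches from its median); that margin is on the change of level alone.

For this step the rule yields -1.7 kcal/mol plus 2.6 kcal/mol, that is 0.9 kcal/mol, where ωB97M-V/def2-TZVP gives 0.4 kcal/mol, 0.5 kcal/mol away, inside the margin.

How often such an estimate holds was counted on some computed cases of the class; for further cases it may hold less often.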